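Which atoms join when these two molecules meet, and what does each of them carry?

Start with the groups at the reacting atoms, which you can read straight off the drawing: `Fc1ccc([C:8]#[N+:5][O-:2])cc1.COC[C:1]#[CH:4]>>COC[c:1]1[c:8](-c2ccc(F)cc2)[n:5][o:2][cH:4]1`. The step drawn here, read from left to right, is a 1,3-dipolar cycloaddition of a nitrile oxide to an alkyne. Take the left side one molecule at a time. In `Fc1ccc([C:8]#[N+:5][O-:2])cc1`, C8 carries a para-fluorophenyl group and is triple-bonded to N5. N5 has a formal positive charge and is bonded to O2, which has a formal negative charge. In `COC[C:1]#[CH:4]`, C1 and C4 share a triple bond. C4 is the terminal carbon and carries one hydrogen. C1 carries a methylene group, and the other bond of that methylene group goes to the oxygen of a methoxy group.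

The right side is a single molecule with no formal charges, `COC[c:1]1[c:8](-c2ccc(F)cc2)[n:5][o:2][cH:4]1`. Two new bonds stand there. C8-C1 forms, joining the carbon with the para-fluorophenyl group to the carbon with the methoxymethyl group. O2-C4 forms, joining the oxygen to the terminal carbon. No bond between two labelled atoms is gone. C8-N5 and C1-C4, each drawn triple on the left, are bonds of a new ring on the right. That ring has five atoms, in the order C1, C8, N5, O2, C4. The para-fluorophenyl group on C8 and the methoxymethyl group on C1 stand on neighbouring ring atoms.

By reaction energy is meant the difference between the separate, relaxed molecules of the two sides; both levels are run on one set of geometries, from B3LYP-D3(BJ)/def2-SVP; all energies are electronic energies in the gas phase. This step's reaction energy reads -83.3 kcal/mol at B3LYP-D3(BJ)/def2-SVP and -76.1 kcal/mol at B3LYP-D3(BJ)/def2-TZVP; the shift is +7.2 kcal/mol. Within the class, over 231 counted steps, the shift has its median at +6.5 kcal/mol; +5.4 kcal/mol to +7.7 kcal/mol holds eight of ten; among those counted, this step lies inside that span. As to a further step of the class, its reaction energy at B3LYP-D3(BJ)/def2-SVP plus 6.5 kcal/mol stands for the one at B3LYP-D3(BJ)/def2-TZVP, give or take 1.2 kcal/mol, as far as that span reaches from the median; that margin is on the change of level alone. On this step: -83.3 kcal/mol plus 6.5 kcal/mol gives -76.8 kcal/mol; the calculation at B3LYP-D3(BJ)/def2-TZVP has -76.1 kcal/mol; 0.7 kcal/mol apart, inside the margin.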